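`Fc1c(F)c(F)c(C[S@H+:1][SiH2-:7])c(F)c1F>>Fc1c(F)c(F)c(C[S:1][SiH3:7])c(F)c1F`

`Fc1ccc(C[S@H+:1][SiH2-:7])cc1>>Fc1ccc(C[S:1][SiH3:7])cc1`

The pair shown is made of two reactions of a single class: each time, from left to right as drawn, a shift of a hydrogen from sulfur to silicon in the Lewis adduct of a silylene with a single thiol molecule, the second half of the insertion into the S-H bond, computed in the gas phase.

The pentafluorophenyl member and the 4-fluorophenyl member share one reacting unit: a methylene carbon carries the sulfur atom S1, and S1 is joined to the silicon atom Si7. On the left-hand side of each reaction, S1 bears three bonds, to the methylene carbon, to Si7 and to H1, and carries a formal positive charge; Si7 bears two hydrogens besides S1 and carries a formal negative charge. On the right-hand side both formal charges are gone: S1 is a neutral sulfur with two bonds, and Si7 is a neutral silicon with three hydrogens, the former H1 among them. The right-hand side has the Si7-H1 bond, which the left-hand side lacks, and the S1-H1 bond is gone. The one group changed is the aryl ring. In the pentafluorophenyl member, all five ring carbons beside the one bearing the methylene carry fluorine; in the 4-fluorophenyl member, one fluorine stands opposite that ring carbon, and the other four positions carry hydrogen. On each side of both reactions this ring sits on the methylene carbon, further off from the atoms whose bonds change: the methylene carbon lies between the ring and S1.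

For both members the reaction energy is taken between the reactant and the product, each at its lowest located minimum, right-hand side less left-hand side; at neither level is a structure relaxed again: reactants and products stand as optimised at B3LYP-D3(BJ)/def2-SVP; lower means further towards the negative; at 1.0 kcal/mol or less apart, two reaction energies are too close to call; gas phase and electronic energy are common to the four reaction energies. At B3LYP/def2-SVP the reaction energy of the pentafluorophenyl member is -45.0 kcal/mol and that of the 4-fluorophenyl member -43.8 kcal/mol; the difference comes to 1.2 kcal/mol, and the lower value belongs to the pentafluorophenyl member. At B3LYP-D3(BJ)/def2-SVP the pentafluorophenyl member shows a reaction energy of -43.7 kcal/mol, the 4-fluorophenyl member one of -43.7 kcal/mol: to the tenth the two values agree, too close to call. Run the 4-fluorophenyl member's reaction forwards and the pentafluorophenyl member's backwards, on paper: the energy of that exchange is the 4-fluorophenyl member's reaction energy less the pentafluorophenyl member's. On going from B3LYP/def2-SVP to B3LYP-D3(BJ)/def2-SVP the reaction energy of the pentafluorophenyl member shifts by +1.3 kcal/mol, the one of the 4-fluorophenyl member by +0.1 kcal/mol: the difference goes from +1.2 kcal/mol to 0.0 kcal/mol, a change of 1.2 kcal/mol. The count for this class covers 123 pairs built from 117 reactions: this change of level shifts a reaction energy by 0.8 kcal/mol and the difference within a pair by 1.1 kcal/mol, median sizes; in eight pairs out of ten the difference changes by at most 2.2 kcal/mol; of 53 pairs with a lower member at B3LYP/def2-SVP, that member is still the lower at B3LYP-D3(BJ)/def2-SVP in 26, the other one in 5, and the call is too close in 22; this pair was itself counted for the class. If a pair is a new one of this class, the difference at B3LYP/def2-SVP is kept as the estimate at B3LYP-D3(BJ)/def2-SVP, with 2.2 kcal/mol either way covering eight cases out of ten; the lower member stays the lower in 26 of 53 pairs that can be ranked; here the difference is no steadier than a single reaction energy, whose median shift is 0.8 kcal/mol against 1.1 kcal/mol; the counts compare one setting with the other and give no verdict on either level. This pair: a change of 1.2 kcal/mol in the difference, within the 2.2 kcal/mol that covers eight pairs in ten; and a ranking is possible at B3LYP/def2-SVP (the pentafluorophenyl member lower) but not at B3LYP-D3(BJ)/def2-SVP.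

How often such an estimate holds was counted on some computed cases of the class; for further cases it may hold less often.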